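`C[C:3]1(C)[C:9](=O)[CH:1]=[C:4]1c1ccc([N+](=O)[O-])cc1`

A: Two methyl groups sit on C3, a para-nitrophenyl group sits on C4, and a carbonyl oxygen sits on C9, all on the four-membered carbon ring of `C[C:3]1(C)[C:9](=O)[CH:1]=[C:4]1c1ccc([N+](=O)[O-])cc1>>C[C:3](C)=[C:4](c1ccc([N+](=O)[O-])cc1)[CH:1]=[C:9]=O`.

B: And C1, the fourth ring atom?

A: C1 carries the ring's one hydrogen and is joined to C4 by the ring's double bond. Going round, the ring reads C3, C9, C1, C4 and back to C3. The carbonyl carbon C9 stands between C3 and C1.

B: Which ring bond is gone on the right of the arrow?

A: C9-C3 breaks. That is the link between the carbonyl carbon and the carbon with the two methyl groups, and with it gone the four carbons form an open chain.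

B: Read me that chain from the methyl end.

A: C3 still has its two methyl groups and is doubly bonded to C4. C4 still has the nitrophenyl group and is singly bonded to C1. C1 still has its hydrogen and is doubly bonded to C9, and C9 is doubly bonded to the oxygen. The product is a vinylketene.

B: Then what has happened to the three remaining ring bonds?

A: C4-C3 rises to a double bond, C9-C1 rises to a double bond, and C1-C4 drops to a single bond.

B: Does any new link appear?

A: None does. Every pair of atoms bonded in the chain is already bonded in the ring, and the aryl ring with its nitro group stands on C4 on both sides of the arrow.

B: How high is the pass from ring to chain?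

A: Each number in a solvent rests on single points at the gas-phase geometries, in electronic energy at B3LYP-D3(BJ)/def2-SVP, and is set against the gas phase; the barrier is counted from the minimum at the reactant end of the path; up to 0.5 kcal/mol counts as about the same. In the calculation the ring opening has a barrier of 27.6 kcal/mol in the gas phase.

B: For acetonitrile, the conductor-like model raises the barrier by 2.1 kcal/mol; SMD raises it by 2.4 kcal/mol.

A: For toluene, the conductor-like model raises the barrier by 1.1 kcal/mol; SMD raises it by 1.2 kcal/mol.

B: Acetonitrile leaves the barrier 1.0 kcal/mol above where toluene leaves it, both in the conductor-like model.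

A: Charges are IAO charges.

B: The labelled atoms are the four ring carbons of the reactant as drawn, C3, C9, C1 and C4, and the bonds that change at them are C9-C3, which breaks, and C9-C1, C4-C3 and C1-C4, which change order.

A: At the transition state the labelled atoms bear 0.13 e more charge, signs aside, than at the reactant end of the path. In every 100 steps computed alike whose labelled atoms bear over 0.10 e more charge, signs aside, at the transition state, acetonitrile in the conductor-like model lowers the barrier in 62, raises it in 17 and leaves it about the same in 21: this step belongs to the 17 with the higher barrier; in SMD acetonitrile raises this step's barrier.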